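In `Br[C:1]([CH:4]=[CH2:7])=[CH2:9].c1coc([CH:6]=[O:5])n1>>Br[C:1]1=[CH:4][CH2:7][O:5][C@@H:6](c2ncco2)[CH2:9]1`, a bromine atom sits on C1, the inner diene carbon that also bears the methylene end C9 and is joined to C4. C4 is joined in turn to the other methylene end, C7. On the partner, C6 is the aldehyde carbon and carries the oxazole ring, and O5 is the aldehyde oxygen.

As drawn, from left to right, this step is a hetero-Diels-Alder reaction of a diene with a heterodienophile.

Two bonds must form, C9-C6 and C7-O5, closing a six-membered ring that keeps the bromine on C1. In the drawn product C1-C4 rises to a double bond, while C9-C1, C4-C7 and C6-O5 each drop to a single bond.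

The forecaster reasoned that a carbonyl partner should be poorer than a comparable alkene because its carbon-oxygen pi bond is strong and polarized. Bromine on C1 was thought to lower the electron density of the diene a little, which the forecaster judged unfavorable. The oxazole ring on C6 was thought to make the carbonyl carbon more electrophilic and so to assist formation of the C9-C6 bond. Turning to the whole step, the forecaster reasoned that two pi bonds are traded for two sigma bonds. It expected a smaller gain than in an all-carbon cycloaddition because the carbonyl pi bond lost is strong. Loss of conjugation at the aldehyde and in the diene should trim the gain further, while the new carbon-oxygen single bond should help. It expected the step to run downhill in electronic energy.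

The path treated is the endo one, and at its transition state the reacting atoms form a ring of six atoms. Heights along it need a common reference: unless something else is named, an energy here is an electronic energy at ωB97M-V/def2-TZVP on geometries from B3LYP-D3(BJ)/def2-SVP in the gas phase and a barrier is counted from the separated molecules. The calculation places this saddle point at a barrier of 21.7 kcal/mol at ωB97M-V/def2-TZVP//B3LYP-D3(BJ)/def2-SVP in the gas phase, in electronic energy, above the separated molecules. The blind forecast of 27.0 kcal/mol for the barrier in electronic energy above the separated molecules at ωB97M-V/def2-TZVP//B3LYP-D3(BJ)/def2-SVP in the gas phase was 5.3 kcal/mol too high.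

The same saddle point can be quoted in other kinds of energy. Zero-point energy brings a barrier of 23.4 kcal/mol at ωB97M-V/def2-TZVP//B3LYP-D3(BJ)/def2-SVP in the gas phase, in electronic energy with zero-point energy, above the separated molecules. The enthalpy entry is a barrier of 22.6 kcal/mol at ωB97M-V/def2-TZVP//B3LYP-D3(BJ)/def2-SVP in the gas phase, in enthalpy, above the separated molecules. For the harmonic free energy, the computed figure is a barrier of 36.7 kcal/mol at ωB97M-V/def2-TZVP//B3LYP-D3(BJ)/def2-SVP in the gas phase, in free energy (harmonic, 1 atm), above the separated molecules. Treating the low modes after Grimme yields a barrier of 37.5 kcal/mol at ωB97M-V/def2-TZVP//B3LYP-D3(BJ)/def2-SVP in the gas phase, in free energy (low modes after Grimme, 1 atm), above the separated molecules.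

The standard state of a free energy for dissolved species is a fixed concentration of each species, where a gas-phase standard state fixes its pressure. On the molar scale, the harmonic treatment yields a barrier of 34.8 kcal/mol at ωB97M-V/def2-TZVP//B3LYP-D3(BJ)/def2-SVP in the gas phase, in free energy (harmonic, 1 M), above the separated molecules. The Grimme treatment on that scale stands at a barrier of 35.6 kcal/mol at ωB97M-V/def2-TZVP//B3LYP-D3(BJ)/def2-SVP in the gas phase, in free energy (low modes after Grimme, 1 M), above the separated molecules.

The step leads on to the dihydropyran ring. The path ends with a -25.7 kcal/mol reaction energy at ωB97M-V/def2-TZVP//B3LYP-D3(BJ)/def2-SVP in the gas phase, in electronic energy, between the minima at the two ends of the path. The geometry level has a -21.6 kcal/mol reaction energy at B3LYP-D3(BJ)/def2-SVP in the gas phase, in electronic energy, between the minima at the two ends of the path. The relaxed molecules show a -29.2 kcal/mol reaction energy at ωB97M-V/def2-TZVP//B3LYP-D3(BJ)/def2-SVP in the gas phase, in electronic energy, between the separate, relaxed molecules of the two sides. The blind forecast of -15.0 kcal/mol for the reaction energy in electronic energy between the separate, relaxed molecules of the two sides at ωB97M-V/def2-TZVP//B3LYP-D3(BJ)/def2-SVP in the gas phase was 14.2 kcal/mol too high.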